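`O=C[C:2]([CH:1]=[CH2:4])=[CH2:3].Fc1cc(F)cc(C[CH:9]=[O:8])c1`

Two bonds have to be made here, C4-C9 and C3-O8, in this reaction: `O=C[C:2]([CH:1]=[CH2:4])=[CH2:3].Fc1cc(F)cc(C[CH:9]=[O:8])c1>>O=C[C:2]1=[CH:1][CH2:4][C@@H:9](Cc2cc(F)cc(F)c2)[O:8][CH2:3]1`. What else has to change? C9-O8 drops to a single bond, C2-C3 drops to a single bond, C4-C1 drops to a single bond, and C1-C2 rises to a double bond. Follow the chain C3, C2, C1, C4 and you see its two ends. C3 takes the oxygen O8 and C4 takes the carbon C9, so a six-membered ring closes, with the aldehyde group still on C2 and the difluorinated benzyl arm on C9. As drawn, from left to right, this step is a hetero-Diels-Alder reaction of a diene with a heterodienophile. At the transition state the reacting atoms form a ring of six atoms, and its shape is exo.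

Now the question for this case: how high is the barrier? And what does that word refer to here: which zero, which level, which medium? You need a convention for the count. Unless something else is named, an energy here is an electronic energy at ωB97M-V/def2-TZVP on geometries from B3LYP-D3(BJ)/def2-SVP in the gas phase and a barrier is counted from the separated molecules. For this saddle point, the calculation gives a barrier that comes to 20.6 kcal/mol above the separated molecules, in electronic energy at ωB97M-V/def2-TZVP//B3LYP-D3(BJ)/def2-SVP in the gas phase.

Where else can you start the count? The two partners also form a complex, a minimum of its own at the reactant end of the path. Taken from there, the same saddle point has a barrier that comes to 27.0 kcal/mol above the complex of the two partners, in electronic energy at ωB97M-V/def2-TZVP//B3LYP-D3(BJ)/def2-SVP in the gas phase. So you now have two zeros for one saddle point. How far apart do they lie? Counted from the complex of the two partners the barrier in electronic energy at B3LYP-D3(BJ)/def2-SVP in the gas phase is 8.1 kcal/mol higher than counted from the separated molecules. The depth of the complex is no sharp number here: in a double-zeta basis close partners borrow each other's basis functions, and that lowers both the complex and the transition state by a few kcal/mol against the separated molecules.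

Turn now to the level of theory. Hold the structures still and change the method: what happens to the barrier? Keeping the structures of the saddle point and of the minima on both sides as B3LYP-D3(BJ)/def2-SVP gave them, the barrier in electronic energy above the separated molecules in the gas phase is 14.9 kcal/mol at B3LYP-D3(BJ)/def2-SVP, 22.8 kcal/mol at B3LYP/6-31G(d), 15.2 kcal/mol at PBE0-D3(BJ)/def2-TZVP, 21.5 kcal/mol at ωB97X-D/def2-TZVP and 20.6 kcal/mol at ωB97M-V/def2-TZVP. And each shift against the level that produced the geometries? Take the three cases in turn. From B3LYP-D3(BJ)/def2-SVP to B3LYP/6-31G(d)//B3LYP-D3(BJ)/def2-SVP the barrier, counted from the separated molecules, rises by 7.9 kcal/mol; both barriers are in electronic energy in the gas phase. Next, from B3LYP-D3(BJ)/def2-SVP to ωB97X-D/def2-TZVP//B3LYP-D3(BJ)/def2-SVP the barrier, counted from the separated molecules, rises by 6.6 kcal/mol; both barriers are in electronic energy in the gas phase. For the third, from B3LYP-D3(BJ)/def2-SVP to PBE0-D3(BJ)/def2-TZVP//B3LYP-D3(BJ)/def2-SVP the barrier, counted from the separated molecules, moves by 0.3 kcal/mol: the two values count as about the same; both barriers are in electronic energy in the gas phase.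

What does a surrounding medium do? Start with the two models of the one solvent. The barrier, counted from the separated molecules, rises by 2.1 kcal/mol on the way from the gas phase into a conductor-like polarizable continuum model of acetonitrile, at B3LYP-D3(BJ)/def2-SVP, in electronic energy, and the barrier, counted from the separated molecules, rises by 1.7 kcal/mol on the way from the gas phase into the SMD (solvation model based on density) continuum model of acetonitrile, at B3LYP-D3(BJ)/def2-SVP, in electronic energy. Now the other solvent. The barrier, counted from the separated molecules, rises by 1.1 kcal/mol on the way from the gas phase into a conductor-like polarizable continuum model of toluene, at B3LYP-D3(BJ)/def2-SVP, in electronic energy, and the barrier, counted from the separated molecules, moves by 0.9 kcal/mol on the way from the gas phase into the SMD (solvation model based on density) continuum model of toluene, at B3LYP-D3(BJ)/def2-SVP, in electronic energy: the two values count as about the same.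

Where does the step lead? The path has a -23.2 kcal/mol reaction energy between the minima at the two ends of the path, in electronic energy at ωB97M-V/def2-TZVP//B3LYP-D3(BJ)/def2-SVP in the gas phase. The calculation also gives a -21.6 kcal/mol reaction energy between the minima at the two ends of the path, in electronic energy at B3LYP-D3(BJ)/def2-SVP in the gas phase.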